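Two reactions to read side by side: `CC(C)(C)[C:1](=[O:7])[SiH3:6]>>CC(C)(C)[C:1][O:7][SiH3:6]` and `COc1ccc([C:1](=[O:7])[SiH3:6])cc1>>COc1ccc([C:1][O:7][SiH3:6])cc1`. The two reactions shown share their class: either one, taken from left to right as drawn, is a 1,2-shift of silicon from carbon to oxygen in an acylsilane.

One group separates the two structures: the tert-butyl member has a tert-butyl group where the 4-methoxyphenyl member has a 4-methoxyphenyl group. On the left-hand side of each reaction stands the acylsilane. There C1 carries three partners: O7 through a double bond, Si6 through a single bond, and the group that varies. Si6 is a silicon with three hydrogens on it. On the right-hand side stands a carbene: C1 has two bonds, one to the varied group and one to O7, and O7 links C1 to Si6. The bond changes read alike in both reactions. Si6-O7 is the new bond on the right-hand side. Si6-C1 is lost. C1-O7 drops to a single bond. The varied group sits directly on C1 on both sides, so it stands on an atom whose bonds change. In the tert-butyl member, C1 is joined to a carbon bearing three methyl groups. In the 4-methoxyphenyl member, C1 is joined to a carbon of a six-membered ring, and the methoxy group stands para to that carbon, across the ring from C1.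

The level B3LYP-D3(BJ)/def2-SVP and the gas phase are common to the four reaction energies; a reaction energy is, for both members, the difference between the reactant and the product, each at its lowest located minimum, left-hand side subtracted from right-hand side; the four numbers rest on the structures optimised at B3LYP-D3(BJ)/def2-SVP, on which the harmonic frequencies are computed at the same level; lower means further towards the negative; at 1.0 kcal/mol or less apart, two reaction energies are too close to call; in the free energies the temperature is 298.15 K and each molecule is an ideal gas at 1 atm. The reaction energies in electronic energy are 35.9 kcal/mol (the tert-butyl member) and 32.1 kcal/mol (the 4-methoxyphenyl member): the 4-methoxyphenyl member is lower in reaction energy by 3.8 kcal/mol. The tert-butyl member's reaction energy in free energy amounts to 35.1 kcal/mol, the 4-methoxyphenyl member's to 32.2 kcal/mol; the 4-methoxyphenyl member's reaction energy is the lower of the two, by 2.9 kcal/mol. The 4-methoxyphenyl member's reaction energy less the tert-butyl member's equals the energy of an exchange on paper, in which the 4-methoxyphenyl member's reaction runs forwards and the tert-butyl member's backwards. The step from electronic energy to free energy changes the reaction energy of the tert-butyl member by -0.8 kcal/mol and that of the 4-methoxyphenyl member by +0.1 kcal/mol; with its sign, the difference is -3.8 kcal/mol before and -2.9 kcal/mol after the change, 0.9 kcal/mol apart. In this class, where 98 pairs of 80 reactions are counted, one reaction energy shifts by 0.8 kcal/mol and a pair's difference by 0.4 kcal/mol (median sizes); in eight pairs out of ten the difference changes by 0.6 kcal/mol at most; a lower member can be named in electronic energy in 47 pairs: in free energy the same member is lower in 41, the other in none, and the call is too close in 6; this pair was itself counted for the class. On a further pair from this class, estimate the difference in free energy by the one in electronic energy; eight times out of ten the two lie within 0.6 kcal/mol; in 41 of the 47 ranked pairs the lower member stays the same; single reaction energies are shifted at least twice as much, 0.8 kcal/mol against 0.4 kcal/mol in the median; whether the harmonic treatment is right in itself, these counts do not say. Held against that rule, this pair's difference changes by 0.9 kcal/mol, outside the rule's 0.6 kcal/mol; the ranking is the same both times: the 4-methoxyphenyl member lies lower in electronic energy and in free energy.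

How often such an estimate holds was counted on some computed cases of the class; for further cases it may hold less often.

The electronic reaction energies are better taken from ωB97M-V/def2-TZVP, which on the same geometries gives +28.9 kcal/mol for the tert-butyl member and +25.5 kcal/mol for the 4-methoxyphenyl member.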